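The bonds that have to be made and broken can be read straight off the two sides of `Brc1ccc([CH2:4][C:5][Cl:2])cc1>>Brc1ccc(/[CH:4]=[CH:5]\[Cl:2])cc1`. As drawn, from left to right, this step is a 1,2-shift of hydrogen in a singlet carbene. H4-C5 is the new bond on the product side, and H4-C4 is the bond that is gone. The molecule on the left is a neutral carbene with C5 as its carbene carbon; C5 bears the chlorine atom Cl2 and no hydrogen. Its neighbour C4 is a methylene carbon, H4 being one of the two hydrogens there. C4 is also the benzylic carbon: it carries a benzene ring with a bromine atom para to the side chain. The molecule on the right is a chloroalkene, a styrene with its chlorine on the end carbon of the side chain. The former H4 now stands on C5, so each of the two alkene carbons bears one hydrogen. C4-C5, single on the left, rises to a double bond on the right. As drawn, that double bond is cis, with Cl2 on C5 and the ring on C4 on the same side of it. Left and right are isomers. Both reaction energies are taken between the reactant and the product, each at its lowest located minimum, the reactant side's energy being taken off the product side's; energies, geometries and harmonic frequencies alike come from B3LYP-D3(BJ)/def2-SVP, gas phase; the class is one in which one molecule becomes another. This step's reaction energy: -64.5 kcal/mol in electronic energy, -62.5 kcal/mol with zero-point energy; the correction is +2.0 kcal/mol. Zero-point energy is what vibrations hold even at absolute zero; the number of molecules stays the same, so no free motion is traded for vibration: the correction comes from vibrations that have grown stiffer or softer. Over 14,077 computed steps of every class in which one molecule becomes another (up to 26 non-hydrogen atoms), 0.0 kcal/mol is the median correction, and from -0.9 kcal/mol to +1.8 kcal/mol lie four in five; so a step of no known class is estimated by its electronic reaction energy unchanged, with 1.8 kcal/mol as the margin. +1.6 kcal/mol is the median correction of 117 counted steps of this one class; four in five of them lie from +0.8 kcal/mol to +2.0 kcal/mol; this step's own correction lies at the upper end of that range. Knowing the class sharpens the estimate: add 1.6 kcal/mol to the electronic reaction energy of a further step to reach the one with zero-point energy, margin 0.8 kcal/mol (how far that range reaches from its median); such a margin covers the correction alone and says nothing of how accurate either reaction energy is. Worked on this step, the rule by the count of molecules keeps -64.5 kcal/mol; computed: -62.5 kcal/mol; 2.0 kcal/mol apart, outside the count's margin of 1.8 kcal/mol. By the class's rule the estimate is -64.5 kcal/mol plus 1.6 kcal/mol, or -62.9 kcal/mol: a gap of 0.4 kcal/mol to the computed -62.5 kcal/mol, inside that rule's margin of 0.8 kcal/mol; the nearer estimate is the class's.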